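`CCCC(C)(C)[C:4]#[CH:2].Cl[B:9](Cl)[Cl:5]`

Look at three bonds, C4-B9, C2-Cl5 and B9-Cl5, in this reaction: `CCCC(C)(C)[C:4]#[CH:2].Cl[B:9](Cl)[Cl:5]>>CCCC(C)(C)/[C:4](=[CH:2]/[Cl:5])[B:9](Cl)Cl`. The step drawn here, read from left to right, is a haloboration of an alkyne, boron and the halogen adding to one side over four centres. What are you starting from? On the left you have two molecules. One is the alkyne `[CH:2]#[C:4]C(C)(C)CCC`, a hydrocarbon with its triple bond at the end of the chain. C2 is the terminal alkyne carbon and carries a hydrogen. C4 is the inner alkyne carbon, and its substituent is a quaternary carbon bearing two methyl groups and a propyl chain. The other molecule is boron trichloride, `Cl[B:9](Cl)[Cl:5]`, with three chlorines on B9, and Cl5 is the one that takes part. On the right you have one molecule, `CCCC(C)(C)/[C:4](=[CH:2]/[Cl:5])[B:9](Cl)Cl`. What is new there? C4-B9 forms, joining the inner alkyne carbon to boron, and C2-Cl5 forms, placing a chlorine on the terminal carbon. And what is gone? B9-Cl5 breaks, leaving boron with two chlorines. C4-C2, a triple bond on the left, is a double bond on the right. How is that double bond drawn? Cl5 and B9 stand cis to each other across C4-C2, and the hydrogen on C2 stands cis to the quaternary carbon. For both reaction energies the reactant side's energy is taken off the product side's: a difference between the separate, relaxed molecules of the two sides; throughout this class two molecules become one; the geometries, the harmonic frequencies and the energies all come from one level, B3LYP-D3(BJ)/def2-SVP in the gas phase; 298.15 K, every species an ideal gas at 1 atm. This step has an electronic reaction energy of -19.2 kcal/mol; in free energy it stands at -4.9 kcal/mol: a correction of +14.3 kcal/mol. The entropy term alone comes to +11.9 kcal/mol: the product is one molecule where two moved and turned freely, and that motion is now vibration; zero-point energy and thermal enthalpy make up the other +2.4 kcal/mol of the correction. Class aside, over 22,021 computed steps in which two molecules become one, none larger than 28 non-hydrogen atoms, around a median of +18.1 kcal/mol, four in five of the corrections lie from +16.1 kcal/mol to +19.7 kcal/mol; a step of an unknown class can go by this: add 18.1 kcal/mol to its electronic reaction energy, give or take 2.0 kcal/mol. That margin comes from the classes counted, most of them cycloadditions, and does not hold for every class: many steps that join two molecules add only about 15 kcal/mol. Set apart as this class, 62 counted steps show a median correction of +13.7 kcal/mol, with +12.6 kcal/mol to +14.6 kcal/mol for four in five; this step's own correction lies inside that range. The finer rule puts the reaction energy in free energy of a further step of the class at its electronic reaction energy plus 13.7 kcal/mol, margin 1.1 kcal/mol, that range's farthest reach from its median; the two margins come from how far the corrections scatter; the error of the level itself is in neither. This step by the coarser rule: -1.1 kcal/mol, against -4.9 kcal/mol from the calculation, a gap of 3.8 kcal/mol, outside that rule's margin of 2.0 kcal/mol. By the class's rule the estimate is -19.2 kcal/mol plus 13.7 kcal/mol, or -5.5 kcal/mol: a gap of 0.6 kcal/mol to the computed -4.9 kcal/mol, inside that rule's margin of 1.1 kcal/mol; here the class's rule comes nearer.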